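Question: how does methoxide open the epoxide ring of the glycidyl methyl ether, and where along the path does the energy reach its top?

At the reactant end stand two species. One is the anion `C[O-:2]`, whose oxygen O2 carries the negative formal charge. The partner is `COC[C@H]1[CH2:8][O:1]1`, a three-membered ring made of the oxygen O1, the methylene carbon C8 and a stereocentre that bears a methoxymethyl group. The product is `COC[C@@H]([CH2:8][O:2]C)[O-:1]`. Reading the two sides against each other shows what must happen. O2-C8 forms, so the methoxide oxygen ends up as an ether oxygen on the former ring methylene. C8-O1 breaks, so the ring is gone and O1 stays on the former stereocentre, now with the negative formal charge. The bonds at that carbon itself are the same on both sides, but in the product it bears two identical methoxymethyl groups and is no longer a stereocentre. C8 is the one atom that belongs to both changing bonds.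

Three things are open. How high is the barrier? Where on the path does the transition state lie? How far has each of the two bonds at C8 come at the points that can be inspected?

Two conventions are needed for the answer. On energies: unless something else is named, an energy here is an electronic energy at B3LYP-D3(BJ)/ma-def2-SVP (with p functions on hydrogen) in a conductor-like polarizable continuum model of methanol, and a barrier is counted from the complex of the two partners; the geometries were optimised in that medium too. On bonding: bond orders are Wiberg bond orders in the IAO basis.

Now the walk along the path, starting near its reactant end, where the things to look at are the distance from O2 to C8 and the state of the ring bond. The calculation finds that at 23% of the stretch of the path in which the bonds change the electronic energy at B3LYP-D3(BJ)/ma-def2-SVP (with p functions on hydrogen) in a conductor-like polarizable continuum model of methanol is 8.7 kcal/mol above the complex of the two partners, with O2-C8 at 2.32 Å (bond order 0.11), C8-O1 at 1.59 Å (0.77).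

Next to ask about is the top of the profile. In position, the transition state lies at 41% of the stretch of the path in which the bonds change. The atoms at that place deserve a look as well: at 41% of the stretch of the path in which the bonds change the electronic energy at B3LYP-D3(BJ)/ma-def2-SVP (with p functions on hydrogen) in a conductor-like polarizable continuum model of methanol is 11.7 kcal/mol above the complex of the two partners, with O2-C8 at 2.15 Å (bond order 0.27), C8-O1 at 1.76 Å (0.59). By the measure of bond change, judged by how far the bond changes have come, the transition state is early. As for the profile's form, the path has a single stage.

The height of the climb comes out as an 11.7 kcal/mol barrier in electronic energy above the complex of the two partners at B3LYP-D3(BJ)/ma-def2-SVP (with p functions on hydrogen) in a conductor-like polarizable continuum model of methanol. A single-point energy on the same geometries yields a 12.7 kcal/mol barrier in electronic energy above the complex of the two partners at ωB97M-V/def2-TZVP//B3LYP-D3(BJ)/ma-def2-SVP (with p functions on hydrogen) in a conductor-like polarizable continuum model of methanol.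

How do the two bonds at C8 share the path? For the new ether bond, O2-C8 is half changed at 57% of the stretch of the path in which the bonds change. For the ring bond, C8-O1 is half changed at 48% of that stretch.

What remains is the product end, where the questions are how close O2 now stands to C8, what is left between C8 and O1, and where the energy lies relative to the starting complex. In the computed path, at 95% of the stretch of the path in which the bonds change the electronic energy at B3LYP-D3(BJ)/ma-def2-SVP (with p functions on hydrogen) in a conductor-like polarizable continuum model of methanol is 15.8 kcal/mol below the complex of the two partners, with O2-C8 at 1.58 Å (bond order 0.85), C8-O1 at 2.24 Å (0.11).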